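A: The forecaster could see the drawn structures and the bonds that change; it could see no computed number. The step is `[C@@H:1]([CH2:2]O)([C@H]1C(=O)C(OCCCc2ccccc2)=C(O1)O)[O:5][C:8](=[O:3])C>>[C:8](C)(=[O:5])[OH:3].c1(CCCOC2C([C@H](/[CH:1]=[CH:2]/O)OC=2O)=O)ccccc1`.

B: What is drawn there?

A: As drawn, the step is a loss of acetic acid from an acetate.

B: Read me the atoms.

A: C1 carries O5 of the acetate, and C2 next to it carries H2 and a hydroxyl. C8 is the acetate carbon, with O3 as its carbonyl oxygen. O3-H2 forms, while O5-C1 and C2-H2 break. C8-O3 becomes a single bond, C8-O5 becomes double, and C1-C2 turns into a double bond.

B: How did the forecaster reason toward a barrier?

A: The forecaster reasoned that the step should be concerted but asynchronous, with O5-C1 stretching ahead of the hydrogen transfer. It expected acetate character on the leaving group and cationic character at C1. The forecaster argued that the oxygenated ring carbon on C1 should disfavour that positive charge and raise the barrier somewhat. It reasoned that the hydroxyl on C2 should partly compensate. The forecaster concluded that the two effects should roughly cancel. It also reasoned that nothing in the gas phase would stabilise the charge separation.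

B: And the lengths?

A: The forecaster expected the ring carbon to limit how far O5-C1 could ionise. It reasoned that H2 would sit closer to O3, since oxygen would be the better home for it late in the transfer.

B: Now the calculation.

A: Both geometries and energies come from OrbMol v2 (a neural network potential). The potential imitates ωB97M-V with def2-TZVPD. Each electronic energy includes a correction from a small network taught on like steps at the potential's target DFT level. Gas-phase electronic energy is meant, counted from the minimum at the start of the path.

B: How high does the barrier lie?

A: The step carries a 50.5 kcal/mol barrier. The blind guess of 50.0 kcal/mol for the barrier lay 0.5 kcal/mol too low. The path was followed from a single starting conformer.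

B: And the balance between the two sides?

A: The computed balance is a -1.8 kcal/mol reaction energy, from the first minimum to the last, with the products still together as one complex. For the bonds, bond orders are Wiberg values, computed with GFN2-xTB.

B: What of the bonds at C8?

A: The saddle point has a C8-O3 bond order of 1.40 in the transition structure and a C8-O5 bond order of 1.50. Between the other two carbons stands a C1-C2 bond order of 1.35.

B: The bond to H2 on carbon?

A: C2-H2 enters with C2-H2 of length 1.09 Å at the reactant end, and the saddle point has a C2-H2 length of 1.29 Å in the transition state. Beside that stands a C2-H2 bond order of 0.49.

B: Then O5-C1.

A: The computation yields an O5-C1 bond order of 0.28. The optimised structures carry O5-C1 at 1.44 Å at the start of the path and O5-C1 at 2.07 Å at the transition state. The guess of 2.10 Å for O5-C1 proved 0.03 Å too long.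

B: And the bond to H2 on oxygen?

A: The computed saddle point shows an O3-H2 bond order of 0.34. The optimised geometries have O3-H2 measuring 1.00 Å at the product end and O3-H2 at 1.35 Å at the saddle point. The forecast of 1.27 Å for O3-H2 proved 0.08 Å too short. The guess that H2 would sit closer to O3 did not hold, as it lies closer to C2 at the saddle point. Zero-point energy is not part of the electronic energies, and a hydrogen moves in this step. A hydrogen bond that is not drawn joins the former H2 to a carbonyl oxygen at the end.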